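We start at the reactant end of the path, and we put the step on the board as drawn: `CC/[CH:2]=[O+:6]/[BH3-:4]>>CC[CH2:2][O:6][BH2:4]`. The step drawn here, read from left to right, is a hydride shift from boron to carbon in the Lewis adduct of a borane and a carbonyl compound. Let us read the left side atom by atom. An ethyl group sits on C2, and C2 also carries one hydrogen of its own. C2 is joined by a double bond to O6, which bears a formal positive charge. O6 is joined to B4, which bears a formal negative charge and three hydrogens, and H4 is one of those three.

Now the right side. C2 carries the former H4 beside its own hydrogen and the ethyl group, the bond from C2 to O6 is drawn single, and neither O6 nor B4 bears a formal charge. B4 keeps two hydrogens. So one bond forms, H4-C2, and one breaks, B4-H4. C2-O6 drops to a single bond, and B4-O6 is drawn single on both sides. H4 travels from B4 to C2, and O6 stands between those two atoms.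

Three things are open for us: the place of the transition state, the height of the barrier, and how far the bond changes have come there. For the numbers to come, barriers are counted from the minimum at the reactant end of the path; unless something else is named they are given in electronic energy, in the gas phase, at B3LYP-D3(BJ)/def2-SVP. For the bonds, the bond orders are of Wiberg's kind, in the IAO basis and the charges are IAO charges.

Where does the transition state lie? The transition state comes at 2% of the stretch of the path in which the bonds change. We keep our eyes on H4, with C2 on one side and B4 on the other. 2% into the stretch of the path in which the bonds change, the electronic energy at B3LYP-D3(BJ)/def2-SVP in the gas phase stands at 15.3 kcal/mol above the minimum at the reactant end of the path; H4-C2 is 2.11 Å long (bond order 0.06), B4-H4 is 1.24 Å long (0.88).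

How high is the barrier from the reactant end? The calculation gives a barrier in electronic energy above the minimum at the reactant end of the path at B3LYP-D3(BJ)/def2-SVP in the gas phase that comes to 15.3 kcal/mol. Right beside it we set a barrier in electronic energy above the minimum at the reactant end of the path at ωB97M-V/def2-TZVP//B3LYP-D3(BJ)/def2-SVP in the gas phase that comes to 13.7 kcal/mol.

How far have the bond changes come at the transition state? Judged by how far the bond changes have come at the transition state, 6% on average (under 40% early, over 60% late), the transition state is early; the per cent of the stretch says where it lies on the way, which is another measure. The path has a single stage.

Next we look again at the two bonds H4-C2 and B4-H4. 97% into the stretch of the path in which the bonds change, the electronic energy at B3LYP-D3(BJ)/def2-SVP in the gas phase stands at 14.1 kcal/mol below the minimum at the reactant end of the path; H4-C2 is 1.12 Å long (bond order 0.88), B4-H4 is 1.99 Å long (0.05). At 97% of that stretch the path is not yet at its end: the energy there lies 23.6 kcal/mol above the minimum at the product end of the path. For the step, the calculation finds a -37.7 kcal/mol reaction energy in electronic energy between the minima at the two ends of the path at B3LYP-D3(BJ)/def2-SVP in the gas phase.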